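`COC(OC)/[C:4](=[N:9]\C)[N:7]=[N+:6]=[N-:1]>>COC(OC)[c:4]1[n:9](C)[n:1][n:6][n:7]1`

`C/[N:9]=[C:4](\c1cccc([N+](=O)[O-])c1)[N:7]=[N+:6]=[N-:1]>>C[n:9]1[c:4](-c2cccc([N+](=O)[O-])c2)[n:7][n:6][n:1]1`

The two reactions shown share their class: either one, taken from left to right as drawn, is an azide-tetrazole ring closure.

Both the dimethoxymethyl member and the 3-nitrophenyl member start from the same kind of open chain. On the left-hand side of each reaction, C4 carries a double bond to N9, which bears a methyl group, and a single bond to N7, the inner atom of an azide chain made up of N7, N6 and N1, with formal charges on N6 and N1. On the right-hand side of each reaction stands a five-membered tetrazole ring of C4, N9, N1, N6 and N7, with the methyl group on N9 and no formal charge on N6 or N1. The new bond is N9-N1: it forms between the two ends of the chain and closes the ring, and no bond is lost. With the ring written in localised bonds, C4-N7 rises to a double bond, and N9-C4 and N7-N6 each drop to a single bond.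

The one group that is changed sits on C4, an atom whose bonds change, on both sides of each reaction. C4 is also a direct neighbour of N9, one end of the new bond. In the dimethoxymethyl member the group is a carbon bearing one hydrogen and two methoxy groups, joined to C4 through that carbon. In the 3-nitrophenyl member it is a benzene ring joined to C4 through one ring carbon, and its nitro group is separated from C4 by three ring carbons.

Gas phase and electronic energy are common to the four reaction energies; one definition serves both members: right-hand side less left-hand side, taken between the reactant and the product, each at its lowest located minimum; two reaction energies within 1.0 kcal/mol of each other are too close to call; otherwise the more negative one is named as the lower; at neither level is a structure relaxed again: reactants and products stand as optimised at B3LYP-D3(BJ)/def2-SVP.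

At B3LYP/def2-SVP the dimethoxymethyl member shows a reaction energy of -19.0 kcal/mol, the 3-nitrophenyl member one of -17.8 kcal/mol: the dimethoxymethyl member is lower in reaction energy by 1.2 kcal/mol.

At B3LYP-D3(BJ)/def2-SVP the reaction energy of the dimethoxymethyl member is -19.4 kcal/mol and that of the 3-nitrophenyl member -18.1 kcal/mol: a difference of 1.3 kcal/mol, and the dimethoxymethyl member lies lower.

The difference, the 3-nitrophenyl member's reaction energy less the dimethoxymethyl member's, is what a formal exchange would cost or give: the 3-nitrophenyl member's reaction forwards together with the dimethoxymethyl member's backwards.

Putting B3LYP-D3(BJ)/def2-SVP in place of B3LYP/def2-SVP shifts the dimethoxymethyl member's reaction energy by -0.4 kcal/mol and the 3-nitrophenyl member's by -0.3 kcal/mol; with its sign, the difference is +1.2 kcal/mol before and +1.3 kcal/mol after the change, 0.1 kcal/mol apart.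

In this class, where 447 pairs of 391 reactions are counted, the median shift of a reaction energy is 0.7 kcal/mol in size, the median change of a difference 0.1 kcal/mol; eight in ten differences change by 0.1 kcal/mol or less; of 166 pairs with a lower member at B3LYP/def2-SVP, that member is still the lower at B3LYP-D3(BJ)/def2-SVP in 159, the other one in none, and the call is too close in 7; this pair was itself counted for the class.

Looking ahead to the next pair of this class, the difference at B3LYP/def2-SVP is kept as the estimate at B3LYP-D3(BJ)/def2-SVP, with 0.1 kcal/mol either way covering eight cases out of ten; in 159 of the 166 ranked pairs the lower member stays the same; single reaction energies are shifted at least twice as much, 0.7 kcal/mol against 0.1 kcal/mol in the median; the counts compare one setting with the other and give no verdict on either level.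

The rule, applied to this pair, misses by 0.1 kcal/mol, within the 0.1 kcal/mol allowed; at B3LYP/def2-SVP as at B3LYP-D3(BJ)/def2-SVP, the lower reaction energy belongs to the dimethoxymethyl member.

How often such an estimate holds was counted on some computed cases of the class; for further cases it may hold less often.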